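At the reactant end of the path the atoms stand as on the left of this reaction: `C[B-:5](C)([CH2:4][CH:7]=[CH2:1])[N+:3](C(F)F)=[CH2:2]>>C[B:5](C)[N:3](C(F)F)[CH2:2][CH2:1][CH:7]=[CH2:4]`. B5 carries a formal negative charge and four bonds, two to methyl groups, one to C4 and one to N3. N3 carries a formal positive charge, a difluoromethyl group and a double bond to C2, a methylene carbon. From C4 runs a chain of three carbons, with a single bond C7-C4 and a double bond C1-C7, so that C1 is a methylene end as well. C1 and C2 have no bond between them on this side.

The step drawn here, read from left to right, is a transfer of the allyl group from boron to the imine carbon within the adduct of an allylborane with an imine, over a ring of six, giving an aminoborane.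

Reading the two sides against each other, C1-C2 forms and C4-B5 breaks. C7-C4 rises to a double bond, while C1-C7 and N3-C2 each drop to a single bond. On the right both formal charges are gone, B5 holds its two methyl groups and N3, and the carbon chain is joined to N3 through C2. Counted from C1 through C7, C4, B5 and N3 to C2, the reacting atoms number six. What stands open is how far apart these atoms are along the path, where the transition state lies, how high it stands and what the reaction energy is.

Two conventions carry through all that comes. Barriers are counted from the minimum at the reactant end of the path; unless something else is named they are given in electronic energy, in the gas phase, at B3LYP-D3(BJ)/def2-SVP. Further, by bond order is meant the Wiberg bond order in the IAO basis. What do C1-C2 and C4-B5 come to on the way up? At 25% of the stretch of the path in which the bonds change the electronic energy at B3LYP-D3(BJ)/def2-SVP in the gas phase is 2.6 kcal/mol above the minimum at the reactant end of the path, with C1-C2 at 2.53 Å (bond order 0.17), C4-B5 at 1.76 Å (0.74).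

Where does the transition state lie? The transition state comes at 39% of the stretch of the path in which the bonds change. The atoms C1, C7, C4, B5, N3 and C2 form a ring of six there, lying roughly as in the boat form of cyclohexane.

How high does that saddle point stand? The calculation finds a barrier of 3.5 kcal/mol in electronic energy above the minimum at the reactant end of the path at B3LYP-D3(BJ)/def2-SVP in the gas phase. On the same geometry, a second calculation gives a barrier of 7.2 kcal/mol in electronic energy above the minimum at the reactant end of the path at ωB97M-V/def2-TZVP//B3LYP-D3(BJ)/def2-SVP in the gas phase.

How far have the bond changes come at that point? Judged by how far the bond changes have come at the transition state, 28% on average (under 40% early, over 60% late), the transition state is early; the per cent of the stretch says where it lies on the way, which is another measure. The path runs in one stage.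

Beyond the saddle point the atoms to return to are the same four. C1-C2 is the bond that forms, and C4-B5 is the bond that breaks. What do they come to on the way down? At 99% of the stretch of the path in which the bonds change the electronic energy at B3LYP-D3(BJ)/def2-SVP in the gas phase is 29.1 kcal/mol below the minimum at the reactant end of the path, with C1-C2 at 1.58 Å (bond order 0.95), C4-B5 at 2.65 Å (0.06). At 99% of that stretch the path is not yet at its end: the energy there lies 9.3 kcal/mol above the minimum at the product end of the path. For the step as a whole the calculation gives a -38.4 kcal/mol reaction energy in electronic energy between the minima at the two ends of the path at B3LYP-D3(BJ)/def2-SVP in the gas phase.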